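What the forecaster had in front of it was the pair of drawn structures, `N#[C:2][C@H:5](O)[C:4](N)=[O:9]` going to `N#[C:2][O:9]/[C:4](N)=[CH:5]/O`, the list of bonds that change, and the method to be used. What it did not have was any energy, any distance, any bond order from the calculation itself.

The drawings already say a good deal. The cyano carbon C2 sits on C5, the carbon that also carries the hydroxyl group. Next door is the amide carbon C4 with its oxygen O9 and its amino group. In the product the cyano group hangs on O9. C5-C2 breaks and C2-O9 forms. C5-C4 rises to a double bond, and C4-O9 drops to a single bond. The reacting atoms C2, C5, C4 and O9 close a ring of four atoms at the transition state.

From that picture the forecaster reasoned that a shift of a carbon-bound group across four centres would be costly. It reasoned that the migrating carbon could not bond well to both ends at once. It expected the hydroxyl group on C5 and the amino group on C4 to ease the climb somewhat, but it still expected a barrier above that of ordinary ionic or six-centre processes. On the geometry, the forecaster pictured the cyano carbon bridging the two ends roughly midway. Both partial bonds should then be stretched beyond their final values and alike in length. It guessed C5-C2 to be the slightly longer of the two, arguing that the carbon-carbon bond would be the weaker one and that oxygen would be the smaller terminus. The forecaster judged that the bonding changes would be about midway at the saddle point, so it expected a central transition state.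

Now to the optimised saddle point, starting with the geometry. There is one saddle point to look at: the path runs in one stage. It carries a single imaginary frequency of 659i cm-1, and in that motion C2-O9 makes up 49% of the stretching of the two forming and breaking bonds in the imaginary mode, while C5-C2 makes up 51% of the stretching of the two forming and breaking bonds in the imaginary mode.

The new bond to oxygen comes out with C2-O9 at 1.49 Å at the transition state, to be set beside C2-O9 at 1.29 Å at the product end of the path. On this distance, the blind forecast of 1.95 Å for C2-O9 at the transition state came out 0.46 Å too long.

The bond that the cyano group leaves starts with C5-C2 at 1.47 Å at the reactant end of the path, and the calculation finds C5-C2 at 1.95 Å at the transition state. The forecast of 2.08 Å for C5-C2 came out 0.13 Å too long, which counts as a hit.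

How far along is the bonding at that geometry? A word on the bookkeeping is needed here: bond orders are Wiberg bond orders in the IAO basis and charges are IAO charges, at B3LYP-D3(BJ)/def2-SVP. The saddle point shows a bond order of 0.77 for C2-O9 at the transition state and a bond order of 0.45 for C5-C2. The two bonds of the amide backbone that only change their order stand at a bond order of 1.18 for C5-C4 and a bond order of 1.20 for C4-O9. Expressed as progress, C2-O9 stands at 66% of its change in bond order, and C5-C2 stands at 56% of its change in bond order. Averaged, on average the two forming and breaking bonds stand at 61% of their change in bond order, with a synchronicity of 0.92 at the transition state. As to where the saddle point lies on the path, the blind forecast that the transition state would be central does not hold: this is a late transition state.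

The charges can be followed atom by atom. The migrating carbon is C2 with a charge of 0.11 e at the reactant end of the path and C2 with a charge of 0.18 e at the transition state. The carbon it leaves is C5 with a charge of 0.02 e at the reactant end of the path and C5 with a charge of -0.11 e at the transition state. The oxygen that receives it is O9 with a charge of -0.47 e at the reactant end of the path and O9 with a charge of -0.30 e at the transition state.

That leaves the energies, and their convention comes before them: energies are given in electronic energy at M06-2X/def2-TZVP//B3LYP-D3(BJ)/def2-SVP in the gas phase, unless something else is named, and a barrier is counted from the minimum at the reactant end of the path. Between the two ends, the computed path has a reaction energy of 37.9 kcal/mol in electronic energy between the minima at the two ends of the path at M06-2X/def2-TZVP//B3LYP-D3(BJ)/def2-SVP in the gas phase. For the climb to the four-membered saddle point the result is a barrier of 82.2 kcal/mol in electronic energy above the minimum at the reactant end of the path at M06-2X/def2-TZVP//B3LYP-D3(BJ)/def2-SVP in the gas phase. Against that figure, the blind forecast of 51.0 kcal/mol for the barrier in electronic energy above the minimum at the reactant end of the path at M06-2X/def2-TZVP//B3LYP-D3(BJ)/def2-SVP in the gas phase came out 31.2 kcal/mol too low.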